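Start with what the drawing tells you: `COC(=O)[C:8]#[N+:5][N-:4]C.CS[C:9]#[C:7]C>>COC(=O)[c:8]1[n:5][n:4](C)[c:7](C)[c:9]1SC`. On the left, C8 carries the ester group and N4 carries a methyl group, with N5 standing between them. N5 has the positive formal charge and N4 the negative one. On the alkyne, C9 carries the methylthio group and C7 carries a methyl group. What has to happen? C8-C9 forms and N4-C7 forms. The product carries a ring of five atoms.

The step drawn here, read from left to right, is a 1,3-dipolar cycloaddition of a nitrile imine to an alkyne.

What would one expect from the structures alone? The forecaster reasoned that a dipole of this kind should be reactive toward alkynes. It reasoned that the ester should make C8 electrophilic and that the methylthio group should make the alkyne a decent nucleophile. The forecaster argued that joining C8 to C9 would put the two largest groups side by side at some cost. It also judged that C9 would be a poor electronic match for C8. The forecaster concluded that the barrier should stand somewhat above the minimum for this class of dipole.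

And the whole step? The forecaster reasoned that two strong sigma bonds and the new ring should repay the pi bonds given up. It expected the step to run downhill, and it expected the neighbouring ester and methylthio groups in the product to trim that slightly.

So how high is the barrier? Before you quote anything, settle what a number means here: unless the sentence names something else, read every energy as electronic energy at ωB97M-V/def2-TZVP on geometries from B3LYP-D3(BJ)/def2-SVP in the gas phase and every barrier as measured from the separated molecules. The calculation finds a 9.4 kcal/mol barrier above the separated molecules, in electronic energy at ωB97M-V/def2-TZVP//B3LYP-D3(BJ)/def2-SVP in the gas phase. On the height of this saddle point, the blind forecast of 11.0 kcal/mol for the barrier in electronic energy above the separated molecules at ωB97M-V/def2-TZVP//B3LYP-D3(BJ)/def2-SVP in the gas phase turned out 1.6 kcal/mol too high, which counts as a hit.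

Is that the one number you can quote? Look across the levels: with the saddle point and the minima on both sides kept as optimised at B3LYP-D3(BJ)/def2-SVP, the barrier in electronic energy above the separated molecules in the gas phase comes to 5.2 kcal/mol at B3LYP-D3(BJ)/def2-SVP, 12.3 kcal/mol at B3LYP/6-31G(d), 7.9 kcal/mol at M06-2X/6-31G(d), 8.1 kcal/mol at PBE0-D3(BJ)/def2-TZVP and 9.4 kcal/mol at ωB97M-V/def2-TZVP. Now take each shift against the level of the geometries. In electronic energy in the gas phase, the change from B3LYP-D3(BJ)/def2-SVP to B3LYP/6-31G(d)//B3LYP-D3(BJ)/def2-SVP raises the barrier, counted from the separated molecules, by 7.1 kcal/mol. Next, in electronic energy in the gas phase, the change from B3LYP-D3(BJ)/def2-SVP to M06-2X/6-31G(d)//B3LYP-D3(BJ)/def2-SVP raises the barrier, counted from the separated molecules, by 2.7 kcal/mol. Then, in electronic energy in the gas phase, the change from B3LYP-D3(BJ)/def2-SVP to PBE0-D3(BJ)/def2-TZVP//B3LYP-D3(BJ)/def2-SVP raises the barrier, counted from the separated molecules, by 2.9 kcal/mol.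

What about a solvent around the molecules? Going from the gas phase to a conductor-like polarizable continuum model of toluene at B3LYP-D3(BJ)/def2-SVP, in electronic energy, moves the barrier, counted from the separated molecules, by 0.8 kcal/mol: the two values count as about the same. Next, going from the gas phase to the SMD (solvation model based on density) continuum model of toluene at B3LYP-D3(BJ)/def2-SVP, in electronic energy, raises the barrier, counted from the separated molecules, by 1.1 kcal/mol. For the second solvent, going from the gas phase to a conductor-like polarizable continuum model of acetonitrile at B3LYP-D3(BJ)/def2-SVP, in electronic energy, raises the barrier, counted from the separated molecules, by 1.3 kcal/mol. Then, going from the gas phase to the SMD (solvation model based on density) continuum model of acetonitrile at B3LYP-D3(BJ)/def2-SVP, in electronic energy, raises the barrier, counted from the separated molecules, by 1.4 kcal/mol.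

Where does the step lead? The path ends with a reaction energy that comes to -108.8 kcal/mol between the minima at the two ends of the path, in electronic energy at ωB97M-V/def2-TZVP//B3LYP-D3(BJ)/def2-SVP in the gas phase. The calculation also yields a reaction energy that comes to -105.3 kcal/mol between the minima at the two ends of the path, in electronic energy at B3LYP-D3(BJ)/def2-SVP in the gas phase. The step carries a reaction energy that comes to -114.4 kcal/mol between the separate, relaxed molecules of the two sides, in electronic energy at ωB97M-V/def2-TZVP//B3LYP-D3(BJ)/def2-SVP in the gas phase. The blind forecast of -72.0 kcal/mol for the reaction energy in electronic energy between the separate, relaxed molecules of the two sides at ωB97M-V/def2-TZVP//B3LYP-D3(BJ)/def2-SVP in the gas phase turned out 42.4 kcal/mol too high.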